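A first glance at the structures goes to the charges of the step as drawn: `C[S@+:4]([CH2:1][CH:7]=[CH2:9])[CH-:6]c1ccco1>>C[S:4][C@@H:6](c1ccco1)[CH2:9][CH:7]=[CH2:1]`. On the left S4 carries a positive charge and its neighbour C6 a negative one; on the right neither atom carries a charge. As drawn, from left to right, this step is a [2,3]-sigmatropic rearrangement of an allylic sulfonium or ammonium ylide. On the left S4 is bonded to three carbons: the methyl carbon, C6, and C1. C6 also bears the furan ring and one hydrogen. C1 opens the allyl chain of C1, C7 and C9, whose double bond stands between C7 and C9. On the right S4 keeps the methyl carbon and C6, and C6 now holds C9 as well. Read from left to right, C9-C6 forms and C1-S4 breaks, while C9-C7 drops to a single bond and C7-C1 rises to a double bond.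

The forecaster reasoned that the collapse of the separated charges into a neutral product would make the step strongly exergonic. From that driving force the forecaster inferred an early transition state. The forecaster thought that delocalization of the charge on C6 into the furan ring would weaken its nucleophilicity and raise the barrier somewhat. The forecaster argued that the intrinsic barrier should still be small because the allyl group on sulfur would already hold C9 near C6. The cost of ordering the allyl chain into a cyclic arrangement was thought to count toward the free energy barrier as well. The forecaster guessed a single value for that barrier from these competing effects. For the geometry, the forecaster expected the forming bond C9-C6 to be still long at the transition state. The breaking bond C1-S4 should be only modestly stretched there.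

The energies of the step come next. The level is ωB97M-V/def2-TZVP//B3LYP-D3(BJ)/def2-SVP in the gas phase and the energies are given in free energy (low modes after Grimme, 1 M), unless something else is named; a barrier is counted from the reactant at its lowest located minimum. For the two ends of the step the calculation gives a reaction energy in free energy (low modes after Grimme, 1 M) between the separate, relaxed molecules of the two sides at ωB97M-V/def2-TZVP//B3LYP-D3(BJ)/def2-SVP in the gas phase that comes to -42.9 kcal/mol. For the barrier itself, on the geometries optimised at B3LYP-D3(BJ)/def2-SVP, the saddle point's and those of the minima on both sides, the barrier in free energy (low modes after Grimme, 1 M) above the reactant at its lowest located minimum in the gas phase comes to 3.5 kcal/mol at B3LYP-D3(BJ)/def2-SVP, 4.4 kcal/mol at B3LYP/6-31G(d), 10.6 kcal/mol at M06-2X/def2-TZVP, 8.6 kcal/mol at PBE0-D3(BJ)/def2-TZVP and 12.3 kcal/mol at ωB97M-V/def2-TZVP. The blind forecast of 12.0 kcal/mol for the barrier in free energy (low modes after Grimme, 1 M) above the reactant at its lowest located minimum at ωB97M-V/def2-TZVP//B3LYP-D3(BJ)/def2-SVP in the gas phase lies 0.3 kcal/mol under the calculated value and counts as a hit. The surrounding medium is the next question. Going from the gas phase to the SMD (solvation model based on density) continuum model of acetonitrile at B3LYP-D3(BJ)/def2-SVP, in electronic energy, raises the barrier, counted from the reactant at its lowest located minimum, by 1.1 kcal/mol; going from the gas phase to the SMD (solvation model based on density) continuum model of toluene at B3LYP-D3(BJ)/def2-SVP, in electronic energy, moves the barrier, counted from the reactant at its lowest located minimum, by 0.2 kcal/mol, which counts as about the same.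

The geometry of the crossing point comes after the energies. The bond that must break enters as C1-S4 measuring 1.95 Å at the reactant end of the path, and the optimised transition state has C1-S4 measuring 2.40 Å at the transition state. The forecast of 2.25 Å for C1-S4 is 0.15 Å shorter than the calculated value and counts as a hit. The new carbon-carbon bond appears as C9-C6 measuring 1.54 Å at the product end of the path, and the transition state has C9-C6 measuring 2.79 Å at the transition state. For this forming bond, the forecast of 2.45 Å for C9-C6 is 0.34 Å shorter than the calculated value.

Lengths alone leave open how the electrons have moved, so bond orders and charges are the next thing to read. Bond orders are Wiberg bond orders in the IAO basis and charges are IAO charges, at B3LYP-D3(BJ)/def2-SVP. The two bonds named in the drawing stand at C9-C6 with a bond order of 0.18 at the transition state and C1-S4 with a bond order of 0.35. Within the allyl chain the calculation has C7-C1 with a bond order of 1.34 and C9-C7 with a bond order of 1.66. On the atoms that flank the sulfur ylide bond, the reactant has 0.70 e on S4 at the reactant end of the path and -0.58 e on C6. The transition state has 0.48 e on S4 at the transition state and -0.44 e on C6.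

What remains is the course of the path and the position of the transition state along it. The path runs in one stage, and along the path C9-C6 lags behind C1-S4. Measured against the product, C9-C6 has covered 16% of the way to its product bond order at the transition state, and C1-S4 has covered 52% of the way to its product bond order. The two forming and breaking bonds have made 34% of their change in bond order on average. The blind forecast that the transition state would be early holds: the transition state is early.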